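`C[C:7]#[N+:1][S-:8].C[C:3](c1cccnc1)=[CH2:6]`

A methyl group sits on C7, and a methyl group and a pyridine ring sit on C3, in the reaction as drawn, `C[C:7]#[N+:1][S-:8].C[C:3](c1cccnc1)=[CH2:6]>>C[C:7]1=[N:1][S:8][C@:3](C)(c2cccnc2)[CH2:6]1`. The step drawn here, read from left to right, is a 1,3-dipolar cycloaddition of a nitrile sulfide to an alkene. The first reactant, `C[C:7]#[N+:1][S-:8]`, is a three-atom chain of C7, N1 and S8. C7 is triply bonded to N1, N1 carries a formal positive charge and S8 a formal negative charge. The methyl group is the only substituent on C7, and S8 is a terminal atom with no substituent. The second reactant, `[CH2:6]=[C:3](C)c1cccnc1`, has a double bond between C3 and C6. C6 is a methylene end with two hydrogens and no other group. C3 carries no hydrogen: its substituents are the methyl group and the pyridine ring, which is joined through a ring carbon with one further ring carbon between it and the ring nitrogen. That ring nitrogen stands outside the reacting atoms. Two bonds form in the same step, each joining an end of the chain to an end of the double bond. C7-C6 forms between the carbon end of the chain and the methylene end, and S8-C3 forms between the sulfur end and the substituted carbon. C7-N1 drops to a double bond, and C6-C3 drops to a single bond. The product, `C[C:7]1=[N:1][S:8][C@:3](C)(c2cccnc2)[CH2:6]1`, is a neutral five-membered ring closed by the two new bonds, with the formal charges of the chain gone. In it C7 bears the methyl group and a double bond to N1, S8 is bonded to N1 and C3, and C3 is a stereocentre, drawn in one configuration, bearing sulfur, the ring methylene, the methyl group and the pyridine ring. On geometries from B3LYP-D3(BJ)/def2-SVP throughout: electronic energies in the gas phase, with barriers from the separated molecules. -9.2 kcal/mol: by so much this step's barrier moves from B3LYP/def2-SVP, 12.9 kcal/mol, to B3LYP-D3(BJ)/def2-SVP, 3.7 kcal/mol. Among the 453 steps of its class computed alike the median move is -9.6 kcal/mol; between -11.5 kcal/mol and -7.5 kcal/mol lie eight of ten: this step lies inside that span. In eight of ten or more of these steps the class's median, added to the barrier at B3LYP/def2-SVP, gave the barrier at B3LYP-D3(BJ)/def2-SVP to within 2.1 kcal/mol: on a next step of the class computed alike allow for that much. Held against this step: the sum, 3.3 kcal/mol, lies 0.4 kcal/mol from the barrier at B3LYP-D3(BJ)/def2-SVP, 3.7 kcal/mol: inside the allowance.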